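`CC(=O)OC[C:3]1=[CH:2][C@H:7](C)[S:4](=O)(=O)[CH2:1]1>>CC(=O)OC[C:3](/[CH:2]=[CH:7]/C)=[CH2:1].O=[S:4]=O`

`CC(C)O[C:3]1=[CH:2][C@H:7](C)[S:4](=O)(=O)[CH2:1]1>>CC(C)O[C:3](/[CH:2]=[CH:7]/C)=[CH2:1].O=[S:4]=O`

The two reactions drawn here belong to one class: read from left to right, each is a cheletropic loss of sulfur dioxide from a 3-sulfolene to a diene.

The ring stays the same in the acetoxymethyl member and the isopropoxy member: five atoms, four of them carbon and one sulfur. The sulfur, S4, carries two oxygens and sits between C1, a methylene, and C7, which carries a methyl group and a hydrogen. C2 and C3 complete the ring, joined by its double bond. In each reaction two bonds break, C7-S4 and C1-S4, and the sulfur departs with its oxygens as sulfur dioxide. No new bond joins atoms that were apart. The carbon chain stays in one piece: C7-C2 rises to a double bond, C3-C1 rises to a double bond, and C2-C3 drops to a single bond. The one change from member to member is the group on C3. In the acetoxymethyl member, C3 carries a methylene linked through oxygen to an acetyl group; in the isopropoxy member, C3 carries an oxygen linked to an isopropyl group. C3 is an atom whose two ring carbon-carbon bonds change order, and it stands next to C1, one of the two carbons bonded to sulfur. The other product is an open diene, with a methylene end at C1, a methyl group on C7 and the varied group on C3.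

The two barriers have one kind of zero: the reactant at its lowest located minimum; a gap is called only where it is larger than 1.0 kcal/mol; no structure is optimised anew for either level: the geometries are those of B3LYP-D3(BJ)/def2-SVP; the kind of energy and the medium stay the same throughout: electronic energy, in the gas phase.

The acetoxymethyl member comes to a barrier of 17.3 kcal/mol at B3LYP/def2-SVP, the isopropoxy member to one of 17.6 kcal/mol; with 0.3 kcal/mol between the two, the barriers are too close to call.

At B3LYP-D3(BJ)/def2-SVP the barrier is 16.2 kcal/mol for the acetoxymethyl member and 17.5 kcal/mol for the isopropoxy member; the acetoxymethyl member's is the lower by 1.3 kcal/mol.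

Between B3LYP/def2-SVP and B3LYP-D3(BJ)/def2-SVP the two barriers move by -1.1 kcal/mol (the acetoxymethyl member) and -0.1 kcal/mol (the isopropoxy member); taken as the isopropoxy member's barrier less the acetoxymethyl member's, the gap is +0.3 kcal/mol at B3LYP/def2-SVP and +1.3 kcal/mol at B3LYP-D3(BJ)/def2-SVP, a move of 1.0 kcal/mol.

Across 397 counted pairs of 293 reactions in this class, a gap moves by 0.5 kcal/mol in the median where a barrier moves by 0.7 kcal/mol (sizes alone), and by 1.1 kcal/mol or less in eight pairs of ten; the order that is called at B3LYP/def2-SVP, in 246 pairs, stands at B3LYP-D3(BJ)/def2-SVP in 192, is turned round in none and is too close to call in 54; this pair is one of those counted.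

Turning to a further pair of the class, the gap at B3LYP/def2-SVP carries over to B3LYP-D3(BJ)/def2-SVP as it is, within 1.1 kcal/mol in eight cases of ten; the barriers themselves move somewhat further: 0.7 kcal/mol in the median against 0.5 kcal/mol, less than twice as far; the 1.1 kcal/mol comes from the spread of the gaps' moves and holds nothing of the error of either level.

The gap of this pair moves by 1.0 kcal/mol, which lies within the 1.1 kcal/mol of eight in ten; and an order that cannot be called at B3LYP/def2-SVP is called at B3LYP-D3(BJ)/def2-SVP: the lower barrier is the acetoxymethyl member's.

How often such an estimate holds was counted on some computed cases of the class; for further cases it may hold less often.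

With the geometries unchanged, a better level, ωB97M-V/def2-TZVP, gives barriers of 30.7 kcal/mol for the acetoxymethyl member and 31.2 kcal/mol for the isopropoxy member.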